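`C[C:10](=[O:2])[C:6](c1ccccn1)=[C:1]=[O:8].C[C:4](C(F)(F)F)=[O:3]>>C[C:10]1=[C:6](c2ccccn2)[C:1](=[O:8])[O:3][C@:4](C)(C(F)(F)F)[O:2]1`

`C[C:10](=[O:2])[C:6](c1cccnc1)=[C:1]=[O:8].C[C:4](C(F)(F)F)=[O:3]>>C[C:10]1=[C:6](c2cccnc2)[C:1](=[O:8])[O:3][C@:4](C)(C(F)(F)F)[O:2]1`

The two reactions shown share their class: either one, taken from left to right as drawn, is a [4+2] cycloaddition of an alpha-oxoketene with a carbonyl compound to a 1,3-dioxin-4-one.

The 2-pyridyl member and the 3-pyridyl member differ in a single feature: the point at which the pyridyl group is attached to C6. In the 2-pyridyl member, the ring carbon bonded to C6 is itself bonded to the ring nitrogen; in the 3-pyridyl member, one ring carbon stands between that point of attachment and the nitrogen. The left-hand side of each reaction holds two molecules. One is the alpha-oxoketene, in which C6 carries the pyridyl group, the ketene carbon C1 with its oxygen O8, and the acetyl carbon C10 with its oxygen O2. The other is a ketone whose carbonyl carbon C4, double-bonded to O3, bears a methyl group and a trifluoromethyl group. The right-hand side of each reaction holds one molecule, built on a six-membered ring of C10, C6, C1, O3, C4 and O2. Two bonds form in both reactions: O2-C4 and C1-O3. No connection between atoms is lost, but three drawn double bonds are gone: O2-C10, C6-C1 and C4-O3 each drops to a single bond, while C10-C6 rises to a double bond. The pyridyl group stands on C6 on both sides, an atom whose bonds to C1 and C10 change and which belongs to the new ring.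

Reaction energies are ranked with their signs, the more negative being the lower, and not ranked at 1.0 kcal/mol or less apart; the four reaction energies are electronic energies, computed for the gas phase; at neither level is a structure relaxed again: reactants and products stand as optimised at B3LYP-D3(BJ)/def2-SVP; both reaction energies are defined alike: the difference between the separate, relaxed molecules of the two sides, with the left-hand side subtracted. At B3LYP-D3(BJ)/def2-SVP, -30.8 kcal/mol is computed as the reaction energy of the 2-pyridyl member, -34.4 kcal/mol as that of the 3-pyridyl member; the 3-pyridyl member's reaction energy is the lower of the two, by 3.6 kcal/mol. The 2-pyridyl member's reaction energy at ωB97M-V/def2-TZVP amounts to -28.7 kcal/mol, the 3-pyridyl member's to -32.8 kcal/mol; the two differ by 4.1 kcal/mol, with the 3-pyridyl member the lower. On paper, the 3-pyridyl member's reaction forwards and the 2-pyridyl member's backwards add up to an exchange, whose energy is the 3-pyridyl member's reaction energy less the 2-pyridyl member's. The step from B3LYP-D3(BJ)/def2-SVP to ωB97M-V/def2-TZVP changes the reaction energy of the 2-pyridyl member by +2.1 kcal/mol and that of the 3-pyridyl member by +1.6 kcal/mol; the difference was -3.6 kcal/mol and becomes -4.1 kcal/mol: a change of 0.5 kcal/mol. Within the class (824 counted pairs from 468 reactions), a reaction energy shifts by 1.3 kcal/mol in the median, a difference by 0.6 kcal/mol (sizes only); eight in ten differences change by 1.4 kcal/mol at most; for the 551 pairs that can be ranked at B3LYP-D3(BJ)/def2-SVP, the ranking at ωB97M-V/def2-TZVP is the same in 472, reversed in 1 and too close to call in 78; that count includes this pair. Looking ahead to the next pair of this class, estimate the difference at ωB97M-V/def2-TZVP by the one at B3LYP-D3(BJ)/def2-SVP; eight times out of ten the two lie within 1.4 kcal/mol; in 472 of the 551 ranked pairs the lower member stays the same; for a single reaction energy the median shift is 1.3 kcal/mol, two times the difference's 0.6 kcal/mol or more; the counts compare one setting with the other and give no verdict on either level. For this pair the rule is off by 0.5 kcal/mol, a miss within the 1.4 kcal/mol that covers eight pairs in ten; and the 3-pyridyl member keeps the lower reaction energy from B3LYP-D3(BJ)/def2-SVP to ωB97M-V/def2-TZVP.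

How often such an estimate holds was counted on some computed cases of the class; for further cases it may hold less often.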